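The forecaster thought at once of an elimination through a ring of four atoms. That much can be read off the drawn structures. In `C[CH:7]([N:2]=O)[CH:3](N)[NH2:5]` the nitroso group sits on C7 through N2. The neighbouring carbon C3 carries two amino groups, one of them with N5. The products are `C/[CH:7]=[CH:3]\N` and `O=[N:2][NH2:5]`. To get there, C7-N2 breaks, C3-N5 breaks, N5-N2 forms, and C3-C7 rises to a double bond.

How high would such a step lie? The forecaster reasoned that a four-centre exchange of single bonds is formally disfavoured, so the barrier should exceed that of ordinary pericyclic steps. It thought that polarity would ease the climb, since N2 should accept the lone pair of N5 with the oxygen taking up charge. The forecaster argued that the second amino group and the methyl group would support positive character on the carbon atoms. Even so, it expected the cost of cutting two bonds to carbon in this geometry to remain.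

What would the saddle point look like? The forecaster pictured C7-N2 as clearly stretched, and it expected N5-N2 to be still long. It judged that bond making and bond breaking would both stand near the middle of their course, so the transition state should be central.

Now to the optimised geometry, beginning with the new bond. The saddle point, whose reacting atoms form a ring of four, has N5-N2 measuring 1.73 Å at the transition state, against N5-N2 measuring 1.32 Å at the product end of the path. On this nitrogen-nitrogen distance, the blind forecast of 1.90 Å for N5-N2 at the transition state is 0.17 Å longer than the calculated value.

Next comes the bond that holds the nitroso group. The calculation finds C7-N2 measuring 1.49 Å at the reactant end of the path and C7-N2 measuring 1.66 Å at the transition state. The forecast of 2.02 Å for C7-N2 is 0.36 Å longer than the calculated value.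

The other bond to carbon completes the ring. It appears as C3-N5 measuring 1.47 Å at the reactant end of the path and as C3-N5 measuring 2.10 Å at the transition state. The motion over the saddle point belongs to a single imaginary frequency of 460i cm-1, and C3-N5 makes up 65% of the stretching of the three forming and breaking bonds in the imaginary mode.

How far has each bond come? A word on the scheme: the charges are IAO charges and the bond orders are of Wiberg's kind, in the IAO basis, at B3LYP-D3(BJ)/def2-SVP. In these terms C3-N5 stands at 69% of its change in bond order at the transition state, N5-N2 stands at 51% of its change in bond order, and C7-N2 stands at 21% of its change in bond order. For the carbon-carbon link the analysis shows C3-C7 with a bond order of 1.10. Averaged over the ring, the three forming and breaking bonds have made 47% of their change in bond order on average. As to the place of the saddle point on the path, the blind forecast that the transition state would be central holds: the transition state is central.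

What remains is the height. For the energies, barriers are counted from the minimum at the reactant end of the path; unless something else is named they are given in electronic energy, in the gas phase, at M06-2X/def2-TZVP//B3LYP-D3(BJ)/def2-SVP. Between the two ends the calculation gives a reaction energy in electronic energy between the minima at the two ends of the path at M06-2X/def2-TZVP//B3LYP-D3(BJ)/def2-SVP in the gas phase that comes to 6.7 kcal/mol. Across the methods, on the geometries optimised at B3LYP-D3(BJ)/def2-SVP, the saddle point's and those of the minima on both sides, the barrier in electronic energy above the minimum at the reactant end of the path in the gas phase comes to 51.6 kcal/mol at B3LYP-D3(BJ)/def2-SVP, 61.1 kcal/mol at ωB97M-V/def2-TZVP and 62.3 kcal/mol at M06-2X/def2-TZVP. Concerning that climb, the blind forecast of 49.0 kcal/mol for the barrier in electronic energy above the minimum at the reactant end of the path at M06-2X/def2-TZVP//B3LYP-D3(BJ)/def2-SVP in the gas phase lies 13.3 kcal/mol under the calculated value.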